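Between which labelled atoms do bonds form and break in `CO[C:7]([O:9][CH2:2][C:5](C1CCC1)=[CH2:8])=[S:3]>>CO[C:7](=[O:9])[S:3][CH2:8][C:5](C1CCC1)=[CH2:2]`, and what does the calculation give for this step?

As drawn, from left to right, this step is a [3,3] rearrangement of an O-allylic thiono compound to the S-allylic thiolo compound, drawn as one step.

On the left, C7 bears a methoxy group, a double bond to S3 and a single bond to O9. O9 is bonded to the methylene carbon C2, and C2 to C5. C5 bears a cyclobutyl group, a ring of four carbon atoms, and a double bond to the methylene carbon C8. The molecule on the right is an isomer of this one, with sulfur in the chain: S3 links C7 to the methylene carbon C8, and C5 bears a double bond to the methylene carbon C2, which has no other heavy-atom partner. S3-C8 is the new bond on the product side, and O9-C2 is gone. C7-O9 rises to a double bond, and S3-C7 drops to a single bond. In the carbon chain, C2-C5 rises to a double bond, and C5-C8 drops to a single bond.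

A reaction energy is the difference between the reactant and the product, each at its lowest located minimum; the energies are electronic, in the gas phase; one set of geometries, optimised at B3LYP-D3(BJ)/def2-SVP, serves both levels. This step's reaction energy is -17.7 kcal/mol at B3LYP-D3(BJ)/def2-SVP and -19.1 kcal/mol at ωB97M-V/def2-TZVP: the reaction energy shifts by -1.4 kcal/mol. Among the 344 steps counted for this class, the same change of level shifts the reaction energy by -1.3 kcal/mol in the median, by -1.9 kcal/mol to -0.8 kcal/mol in eight of ten; this step, one of those counted, lies inside that span. As to a further step of the class, take 1.3 kcal/mol off the value at B3LYP-D3(BJ)/def2-SVP, and the result estimates its reaction energy at ωB97M-V/def2-TZVP, allowing 0.6 kcal/mol (how far the span above reaches from its median); what the margin covers is the shift's spread among the counted steps, not the error of either level. On this step: -17.7 kcal/mol less 1.3 kcal/mol gives -19.0 kcal/mol, where ωB97M-V/def2-TZVP gives -19.1 kcal/mol; the difference, 0.1 kcal/mol, is inside the margin.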